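Two molecules react. In the sulfenic acid `[OH:2][S:7]c1ccco1`, S7 is bonded to a carbon of a furan ring, the carbon next to the ring oxygen, and S7 also carries the hydroxyl group O2-H2. The furan ring has five atoms, four carbons and one oxygen. The other partner is the alkyne `[CH:5]#[CH:1]`, whose carbons C1 and C5 are joined by a triple bond and carry one hydrogen each. No further group sits on C1 or C5, so the two carbons are alike as drawn. The reaction as drawn is `[CH:5]#[CH:1].c1coc([S:7][OH:2])c1>>c1coc([S@@:7]([CH:1]=[CH2:5])=[O:2])c1`. The step drawn here, read from left to right, is a syn addition of a sulfenic acid to an alkyne over five centres, giving the vinyl sulfoxide. In the product `[CH2:5]=[CH:1][S@@:7](=[O:2])c1ccco1`, S7 bears the furan ring, the oxygen O2 and a vinyl group made of C1 and C5, and the former H2 stands on C5. S7 has two neighbours in the acid and three in the product. O2 carries H2 in the acid and only S7 in the product. Two bonds form, C5-H2 and C1-S7, and one breaks, O2-H2. As drawn, S7-O2 rises to a double bond, and C5-C1 passes from a triple to a double bond. The five reacting atoms are S7, O2, H2, C5 and C1.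

Energies enter from here on, and unless something else is named, an energy here is an electronic energy at B3LYP-D3(BJ)/def2-SVP in the gas phase and a barrier is counted from the complex of the two partners. For the bonds, the bond orders are of Wiberg's kind, in the IAO basis. The three bonds to watch along the path are C5-H2, C1-S7 and O2-H2. What are the energy and the three distances at a point close to the start? Once 3% of the stretch of the path in which the bonds change lies behind, the electronic energy at B3LYP-D3(BJ)/def2-SVP in the gas phase has come to 9.0 kcal/mol above the complex of the two partners; C5-H2 measures 1.91 Å (bond order 0.06), C1-S7 measures 2.81 Å (0.06), O2-H2 measures 0.99 Å (0.79). Where does the transition state lie? The transition state lies at 50% of the stretch of the path in which the bonds change. How high does it stand? The calculation gives a barrier that comes to 20.0 kcal/mol in electronic energy above the complex of the two partners at B3LYP-D3(BJ)/def2-SVP in the gas phase, beside a barrier that comes to 23.3 kcal/mol in electronic energy above the complex of the two partners at ωB97M-V/def2-TZVP//B3LYP-D3(BJ)/def2-SVP in the gas phase. How far have C5-H2, C1-S7 and O2-H2 moved at that saddle point? At the transition state the three forming and breaking bonds stand, on average, at 41% of their change in bond order; under 40% counts as early and over 60% as late, so it is central; the per cent of the stretch measures something else, the place on the way. Along the path the bonds change in one stage.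

Beyond the saddle point, the atoms to look at are again H2, C5, O2, S7 and C1. Once 98% of the stretch of the path in which the bonds change lies behind, the electronic energy at B3LYP-D3(BJ)/def2-SVP in the gas phase has come to 8.0 kcal/mol below the complex of the two partners; C5-H2 measures 1.10 Å (bond order 0.89), C1-S7 measures 1.98 Å (0.77), O2-H2 measures 2.00 Å (0.04). The path goes on beyond the point at 98% of that stretch: the energy there is still 5.5 kcal/mol above the minimum at the product end of the path. The step comes with a reaction energy of -13.5 kcal/mol in electronic energy between the minima at the two ends of the path at B3LYP-D3(BJ)/def2-SVP in the gas phase. A basis as small as def2-SVP describes oxidised sulfur poorly. On the same geometries the more reliable ωB97M-V/def2-TZVP gives this step a reaction energy of -20.5 kcal/mol.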